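The forecaster pictured a single cyclic event in the drawing `c1ccc2c(Cc3[nH]c4ccccc4c3[CH:6]=[O:5])c[nH]c2c1Cl.[N:8]1([C:3]2=[CH:2]CCCC2)CCC[C@H]1C([OH:4])=O>>[nH]1c2c(cccc2)c([C@H:6]([OH:5])[C@H:2]2/[C:3](=[N+:8]3/[C@@H](CCC3)C([O-:4])=O)CCCC2)c1Cc1c2c([nH]c1)c(ccc2)Cl`. The step is an addition of a proline enamine to an aldehyde. In the product C6 and C2 are bonded, the former H4 sits on O5, N8 carries the positive charge of an iminium and the carboxylate around O4 carries the negative charge.

The forecaster argued that separating charge in the gas phase would be very costly without a shuttle for the proton. The forecaster concluded that H4 should have moved a good distance once C6-C2 was partly made. It reasoned that an alkoxide would be much more basic than a carboxylate, so H4 should sit nearer O5 than O4. For the height of the step, the forecaster looked at the aldehyde. The forecaster judged that a formyl group on the indole ring would behave as a vinylogous amide. It expected donation from the ring nitrogen to reduce the electrophilicity of C6. Addition should also sacrifice that conjugation, and the barrier should therefore exceed that of a simple aromatic aldehyde. The forecaster assumed that acid catalysis and the electrostatics of the cyclic arrangement would offset this in part. It expected the forming C6-C2 bond to be slightly tight because the carbonyl should be deactivated.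

The source of both energies and geometries is OrbMol v2, a neural network potential. Throughout, gas-phase electronic energy is meant, measured from the partners' complex.

The height of the step comes out as a barrier of 22.9 kcal/mol. The blind guess of 15.0 kcal/mol for the barrier was 7.9 kcal/mol too low. For the product side, the calculation returns a reaction energy of 6.1 kcal/mol, between the two end minima. The barrier starts from one arrangement and conformer of the partners, and a lower one may exist.

The new carbon-carbon link is the next question. The saddle point has a C6-C2 distance of 2.01 Å at the saddle point. The forecast of 1.95 Å for C6-C2 came out 0.06 Å too short. The product structure has C6-C2 measuring 1.58 Å at the end of the path.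

A measure of bonding complements these distances, and here Wiberg bond orders come from GFN2-xTB. The saddle point carries a bond order of 0.43 for C6-C2 at the saddle point. Around the enamine unit stand a bond order of 1.33 for C3-C2 and a bond order of 1.37 for N8-C3. The carbon-oxygen bond of the aldehyde has a bond order of 1.37 for O5-C6.

The transferred proton remains to be placed. The acid of the reactant side has H4-O4 measuring 0.98 Å at the start of the path, and the alcohol of the product side has O5-H4 of length 0.99 Å at the path's end. Between these two pictures, the saddle point shows a bond order of 0.53 for H4-O4 in the transition state and a bond order of 0.31 for O5-H4. H4-O4 at the transition state, 1.12 Å, is shorter than O5-H4, 1.31 Å. The guess that H4 would sit nearer O5 than O4 did not hold. The blind forecast of 1.15 Å for O5-H4 in the transition structure ended up 0.16 Å too short. The potential was fitted to ωB97M-V with def2-TZVPD. To agree with DFT on steps of this kind, the energy of the saddle point was lowered by three tenths of a kcal/mol. The electronic energies contain no zero-point energy, and a hydrogen moves in this step.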